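`N[C:9]1=[N:3]C[CH:7](O)[N:8]1N`

Look at the ring of atoms in which the bonds change: N3, C9, N8 and C7. At the saddle point these four reacting atoms form a ring, and every bond that matters today lies on it.

Start from the reactant, `N[C:9]1=[N:3]C[CH:7](O)[N:8]1N`. You see a five-membered ring. C9 carries an amino group and is drawn with a double bond to N3. N8 carries an amino group of its own and is bonded to both C9 and C7. C7 bears the hydroxyl group, and a methylene group links C7 to N3.

Now the product, `N/[C:9]([N:3]1C[CH:7]1O)=[N:8]\N`. What has happened? C7-N8 breaks. C7-N3 forms. N3, the methylene carbon and C7 now make up a three-membered ring, with the hydroxyl group still on C7. C9-N3 drops to a single bond, and N8-C9 rises to a double bond. In effect, C7 moves from one nitrogen of the amidine unit to the other, while C9 stays bonded to both.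

You need a convention for the energies, and here it is: the level is B3LYP-D3(BJ)/def2-SVP in the gas phase and the energies are given in electronic energy, unless something else is named; a barrier is counted from the minimum at the reactant end of the path. The saddle point and the minima on both sides were optimised at that level, and each further level is a single point on those structures.

Two questions are open. How high is the barrier of this migration? And by how much does the number differ when another level evaluates the same set of structures?

Take the barrier at the geometry's own level as the reference: the calculation finds a barrier of 62.2 kcal/mol in electronic energy above the minimum at the reactant end of the path at B3LYP-D3(BJ)/def2-SVP in the gas phase. Leave out the dispersion term and you have a barrier of 61.8 kcal/mol in electronic energy above the minimum at the reactant end of the path at B3LYP/def2-SVP//B3LYP-D3(BJ)/def2-SVP in the gas phase. What does that term do here? In the calculation, at B3LYP-D3(BJ)/def2-SVP, in electronic energy, the D3(BJ) dispersion term moves the barrier, counted from the minimum at the reactant end of the path, by 0.4 kcal/mol, which counts as about the same.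

Now the two levels with the triple-zeta basis set. The next one yields a barrier of 67.6 kcal/mol in electronic energy above the minimum at the reactant end of the path at M06-2X/def2-TZVP//B3LYP-D3(BJ)/def2-SVP in the gas phase. The remaining one comes out with a barrier of 67.3 kcal/mol in electronic energy above the minimum at the reactant end of the path at ωB97M-V/def2-TZVP//B3LYP-D3(BJ)/def2-SVP in the gas phase.

What about the energy of the product against the reactant? At the geometry's own level the step has a 26.6 kcal/mol reaction energy in electronic energy between the minima at the two ends of the path at B3LYP-D3(BJ)/def2-SVP in the gas phase. The level lacking the dispersion term returns a 25.5 kcal/mol reaction energy in electronic energy between the minima at the two ends of the path at B3LYP/def2-SVP//B3LYP-D3(BJ)/def2-SVP in the gas phase. Then you find a 23.2 kcal/mol reaction energy in electronic energy between the minima at the two ends of the path at M06-2X/def2-TZVP//B3LYP-D3(BJ)/def2-SVP in the gas phase. Finally there is a 25.8 kcal/mol reaction energy in electronic energy between the minima at the two ends of the path at ωB97M-V/def2-TZVP//B3LYP-D3(BJ)/def2-SVP in the gas phase.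

Now set the barriers against the geometry's own level, in the same order. As computed, in electronic energy in the gas phase, the change from B3LYP-D3(BJ)/def2-SVP to M06-2X/def2-TZVP//B3LYP-D3(BJ)/def2-SVP raises the barrier, counted from the minimum at the reactant end of the path, by 5.4 kcal/mol. And for the other level, in electronic energy in the gas phase, the change from B3LYP-D3(BJ)/def2-SVP to ωB97M-V/def2-TZVP//B3LYP-D3(BJ)/def2-SVP raises the barrier, counted from the minimum at the reactant end of the path, by 5.1 kcal/mol.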